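`[N-:5]=[N+:3]=[O:8].CC(C)O[CH:6]=[CH2:1]>>CC(C)O[C@@H:6]1[N:5]=[N:3][O:8][CH2:1]1`

`[N-:5]=[N+:3]=[O:8].CC(C)(C)[CH:6]=[CH2:1]>>CC(C)(C)[C@H:6]1[N:5]=[N:3][O:8][CH2:1]1`

Each of the two reactions drawn here, read from left to right, is a 1,3-dipolar cycloaddition of nitrous oxide to an alkene.

One swap separates the two: the group on C6 is isopropoxy in the isopropoxy member, bound through its oxygen, and tert-butyl in the tert-butyl member, bound through its central carbon. That group sits directly on a reacting atom: C6 gains a bond here. Nitrous oxide is the same in both, a three-atom chain of N5, N3 and O8, with a formal plus on N3 and a formal minus on N5. The alkene is isopropyl vinyl ether in the isopropoxy member and a monosubstituted alkene carrying the tert-butyl group in the tert-butyl member; C6 is its substituted carbon and C1 its methylene end. O8-C1 and N5-C6 form. C1-C6 drops to a single bond, and O8-N3 drops to a single bond. Each product is a five-membered ring of C6, N5, N3, O8 and C1, with a double bond joining N5 and N3.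

The numbers compared are electronic energies in the gas phase; the energies at both levels rest on the geometries optimised at B3LYP-D3(BJ)/def2-SVP; both members' barriers are counted from the separated molecules; at 1.0 kcal/mol or less a gap counts as too close to call.

At B3LYP-D3(BJ)/def2-SVP the calculation gives 26.6 kcal/mol for the isopropoxy member and 23.6 kcal/mol for the tert-butyl member; the gap is 3.0 kcal/mol, and the lower barrier is the tert-butyl member's.

At ωB97M-V/def2-TZVP the barrier is 31.7 kcal/mol for the isopropoxy member and 29.1 kcal/mol for the tert-butyl member: the tert-butyl member has the lower barrier, by 2.6 kcal/mol.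

The barriers move by +5.1 kcal/mol for the isopropoxy member and by +5.5 kcal/mol for the tert-butyl member between B3LYP-D3(BJ)/def2-SVP and ωB97M-V/def2-TZVP; the tert-butyl member's barrier less the isopropoxy member's makes a gap of -3.0 kcal/mol before the change and of -2.6 kcal/mol after, a move of 0.4 kcal/mol.

With 214 pairs of 201 reactions of this class counted, 5.4 kcal/mol is the median size of a barrier's move and 0.4 kcal/mol that of a gap's; eight of ten gaps move by 0.9 kcal/mol or less; 120 of the pairs have a gap that is called at B3LYP-D3(BJ)/def2-SVP: at ωB97M-V/def2-TZVP the order is kept in 100 of these, turned round in none and too close to call in 20; this pair is one of those counted.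

Should a further pair of this class come up, the estimate of the gap at ωB97M-V/def2-TZVP is the gap at B3LYP-D3(BJ)/def2-SVP, to within 0.9 kcal/mol in eight cases of ten; a single barrier is another matter: its median move, 5.4 kcal/mol, is at least twice the gap's, 0.4 kcal/mol; how true either level is lies outside these numbers.

Worked on this pair: a move of 0.4 kcal/mol, within the allowance of 0.9 kcal/mol; the order of the two holds, with the tert-butyl member the lower at B3LYP-D3(BJ)/def2-SVP as at ωB97M-V/def2-TZVP.

How often such an estimate holds was counted on some computed cases of the class; for further cases it may hold less often.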